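The reactant `COC[C:1]1=[C:3](Cl)[C@@H:4]2CC[C@H:8]1[C:6]2=[O:2]` is a bridged ring system, and each reacting carbon can be placed by what it carries. C1 bears a methoxymethyl group and C3 bears a chlorine, and these two carbons share the ring double bond. C3 is bonded to the bridgehead carbon C4, while C1 is bonded to the bridgehead carbon C8. Each bridgehead carries one hydrogen. Two methylene groups link C4 to C8, and the carbonyl carbon C6 spans the same two bridgeheads as a one-atom bridge, with O2 double-bonded to it. The two ends of that bridge therefore have different neighbours: C4 stands next to the chlorine-bearing carbon, and C8 stands next to the carbon with the ether side chain.

The step as drawn is `COC[C:1]1=[C:3](Cl)[C@@H:4]2CC[C@H:8]1[C:6]2=[O:2]>>COC[C:1]1=[CH:8]CC[CH:4]=[C:3]1Cl.[C-:6]#[O+:2]`. The step drawn here, read from left to right, is a cheletropic loss of carbon monoxide from a cyclic ketone to a diene. Two bonds break: C4-C6 breaks, and C8-C6 breaks. The bridge leaves with O2 as carbon monoxide, drawn with a triple bond. In the remaining ring, the diene `COC[C:1]1=[CH:8]CC[CH:4]=[C:3]1Cl`, C4-C3 rises to a double bond, C1-C8 rises to a double bond, and C3-C1 drops to a single bond. The chlorine stays on C3, the methoxymethyl group stays on C1, and the two methylene groups are untouched.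

From these structures one would expect a strongly downhill step. The forecaster argued that the conjugated diene and the triple-bonded fragment would both pay for it. It concluded that the transition state should be early and should resemble the reactant. The forecaster expected one concerted path with no intermediate because the two breaking bonds would lie in one cyclic array with the ring double bond. It reasoned that the chlorine on C3 could spread electron density building at C4 (a mistake, as conjugation would spread that density to C1, and the chlorine can pull on it only inductively) and that the ether-bearing carbon would do little for C8. The forecaster concluded that C4-C6 should lengthen slightly ahead of C8-C6. The forecaster expected the bridge to be lost very easily because the bridged framework and the growing conjugation would both drive the step.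

What the calculation finds can now be followed from the reactant end of the path. The level is B3LYP-D3(BJ)/def2-SVP in the gas phase and the energies are given in electronic energy, unless something else is named; a barrier is counted from the minimum at the reactant end of the path. Charges are IAO charges and bond orders are Wiberg bond orders in the IAO basis.

The two bonds that hold C6 to the ring are the things to look at on the climb. In the calculation, 24% into the stretch of the path in which the bonds change, the electronic energy at B3LYP-D3(BJ)/def2-SVP in the gas phase stands at 24.6 kcal/mol above the minimum at the reactant end of the path; C4-C6 is 1.87 Å long (bond order 0.68), C8-C6 is 1.80 Å long (0.72). The next place to look is the top of the climb, with the same pair of bonds in view. There, 49% into that stretch the energy stands at 34.7 kcal/mol; C4-C6 is 2.12 Å long (bond order 0.39), C8-C6 is 2.07 Å long (0.41). The calculation gives the climb as a barrier of 34.7 kcal/mol in electronic energy above the minimum at the reactant end of the path at B3LYP-D3(BJ)/def2-SVP in the gas phase. Beside it stands a barrier of 38.2 kcal/mol in electronic energy above the minimum at the reactant end of the path at ωB97M-V/def2-TZVP//B3LYP-D3(BJ)/def2-SVP in the gas phase. On the height of the climb, the blind forecast of 17.0 kcal/mol for the barrier in electronic energy above the minimum at the reactant end of the path at B3LYP-D3(BJ)/def2-SVP in the gas phase came out 17.7 kcal/mol too low.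

Where does the transition state lie? The transition state lies at 49% of the stretch of the path in which the bonds change. The blind forecast that the transition state would be early does not hold: judged by how far the bond changes have come, the transition state is central.

Do the two bonds to the bridge change together or one after the other? C4-C6 and C8-C6 are about equally far along at the transition state. Bond by bond, C4-C6 is half changed at 43% of the stretch of the path in which the bonds change, and C8-C6 is half changed at 45% of that stretch. For the sequence of these two bonds, the blind forecast that C4-C6 would change before C8-C6 along the path stays open: the calculation does not settle it. As to shape, the forecast that the path would run in one stage holds: along the path the bonds change in one stage.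

Past the top, the same pair of bonds remains the thing to read. 76% into the stretch of the path in which the bonds change, the electronic energy at B3LYP-D3(BJ)/def2-SVP in the gas phase stands at 27.4 kcal/mol above the minimum at the reactant end of the path; C4-C6 is 2.40 Å long (bond order 0.13), C8-C6 is 2.37 Å long (0.14). At 76% of that stretch the path is not yet at its end: the energy there lies 18.9 kcal/mol above the minimum at the product end of the path. The step as a whole carries a reaction energy in electronic energy between the minima at the two ends of the path at B3LYP-D3(BJ)/def2-SVP in the gas phase that comes to 8.5 kcal/mol. At this level the step is uphill in electronic energy, so the forecast of a strongly downhill step does not hold.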